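Throughout this step every bond of the drawing stays in place: the fluorine-bearing oxindole, the alkene linking it to the pyrrole with its pair of methyl groups, the amide on that pyrrole, the pyrrolidine ring and the configuration at its stereocentre all stay as they are. The molecule is `c1(ccc2NC(=O)/C(=C\c3c(c(C([NH:2][C@@H]4[CH2:3][N:5]([C:6]([N:1]([CH3:7])C)=[O:4])[CH2:8]C4)=O)c([nH]3)C)C)c2c1)F`.

The motion is a turn about the carbon-nitrogen bond of a urea. The carbonyl carbon C6 bears O4 and the dimethylamino nitrogen N1, whose methyl groups include C7, and N5 is the nitrogen of the pyrrolidine ring. Energies and geometries come from a neural network potential, OrbMol v2. The ring methylene carbons C3 and C8 flank N5. C3 is bonded to the ring carbon that carries the amide nitrogen, and that nitrogen bears H2, which places H2 on the C3 side of the ring.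

The drawing leaves several questions open. Which ring carbon lies beside O4 at each end of the step? How do the flanking carbons stand at the top? Does C6-N5 stretch on the way, and does N5 pucker? What does the neighbouring bond C6-N1 do? Does H2 approach O4, and how much energy does the passage cost?

The torsions answer the first questions. C3 and C8 trade places: C3 is on the side of O4 in the first minimum, C8 in the second minimum. At the transition state the torsion O4-C6-N5-C8 comes to 56°; it is about 130° in the first minimum and about 0° in the second minimum. At the saddle point the torsion O4-C6-N5-C3 comes to -65°; it is about 0° in the first minimum and about -140° in the second minimum. At the saddle point C3 and C8 straddle the carbonyl plane and lean toward O4. Only one of the two paths over the top was calculated.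

Next come the bonds and the geometry at nitrogen. C6-N5 passes from 1.39 Å through 1.43 Å at the transition state to 1.38 Å. At the saddle point the total of the bond angles around N5 comes to about 330°; it is 343° in the first minimum and 349° in the second minimum. C6-N1 measures 1.35 Å at the saddle, against 1.37 Å in the first minimum and 1.38 Å in the second minimum. At the saddle point C6-O4 reads 1.23 Å; it is 1.23 Å in the first minimum and 1.22 Å in the second minimum. In the first minimum the departure from flat about C6-N1 is about 5°, at the saddle point about 0°, in the second minimum about 5°. The potential aims to copy ωB97M-V in def2-TZVPD.

The amide hydrogen is the remaining contact to read. In the first minimum the distance H2···O4 is 2.3 Å, at the saddle point 2.1 Å, in the second minimum 3.3 Å. Gas-phase electronic energy is meant, counted from the starting minimum, where nothing else is named.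

The passage over the top carries a barrier of 6.8 kcal/mol in electronic energy. One starting conformer lies behind the barrier. The second minimum faces a barrier of 4.4 kcal/mol in electronic energy for the way back. Counted from the start, the final form is 2.4 kcal/mol higher in electronic energy. Adding thermal terms at the same points gives 6.5 kcal/mol as the free energy of activation at 298 K (Grimme's treatment of low modes). The free energy of the step at 298 K comes to 2.0 kcal/mol.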